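In `C[C:6]1=[C:4](c2ncco2)[CH2:5][C:9](=[O:7])[CH2:3]1>>C[C:6]([C:4](c1ncco1)=[CH2:5])=[CH2:3].[C-:9]#[O+:7]`, a methyl group sits on C6 and an oxazole ring sits on C4, attached through its carbon between nitrogen and oxygen. The reactant is a cyclic ketone whose five-membered carbon ring holds one carbon-carbon double bond. That double bond is C4-C6, the bond between the two substituted ring carbons. The carbonyl carbon C9 carries O7. Two methylene carbons link C9 to the double bond: C5 is bonded to C4, and C3 is bonded to C6. Neither methylene carbon carries a substituent. In the reaction, C5-C9 and C3-C9 break in the same step, and the ring opens at both bonds of the carbonyl carbon. C9 departs with O7 as carbon monoxide, drawn with a carbon-oxygen triple bond, a formal negative charge on C9 and a formal positive charge on O7. In the organic product, C5-C4 rises to a double bond, C6-C3 rises to a double bond, and C4-C6 drops to a single bond. The new open-chain diene has C3 and C5 as its methylene ends.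

For this reaction's class there is a card (the numbers of one class's reactions, counted together), made from 32 reactions that we computed ourselves; as drawn, each is a cheletropic loss of carbon monoxide from a cyclic ketone to a diene; these reactions all start from a 3-cyclopentenone with a chloro, methoxycarbonyl, methyl, phenyl or trifluoromethyl group on one double-bond carbon and an aryl or hetaryl group on the other. Among the card's reactions the group on the other double-bond carbon changes. Energies are electronic energies at ωB97M-V/def2-TZVP//B3LYP-D3(BJ)/def2-SVP in the gas phase; a barrier counts from the minimum at the reactant end of the path. The card's barriers: median 57.3 kcal/mol; eight in ten from 55.0 kcal/mol to 58.1 kcal/mol. For a member left out, the estimate by the others' median lies 0.9 kcal/mol from its calculated barrier on the mean; it comes within two kcal/mol for 81% of the members. Left out in its turn, this reaction is given 57.3 kcal/mol. The calculation on this reaction itself puts the barrier at 58.6 kcal/mol. This barrier lies over the upper end of the span in which eight of ten of the card's barriers lie. At 1.3 kcal/mol too low, the estimate's miss is larger than the card's mean error of 0.9 kcal/mol. Of the two breaking bonds the card counts, in each reaction, the shorter and the longer; at the saddle point, eight of ten of the card's reactions show the shorter breaking bond (C5-C9 here) at 2.07 Å to 2.12 Å; estimate 2.09 Å, calculation 2.04 Å; eight of ten of the card's reactions show the longer breaking bond (C3-C9 here) at 2.13 Å to 2.19 Å; estimate 2.16 Å, calculation 2.24 Å.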